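I start with what is drawn. The methylthio member is `O=c1o[c:4](-c2ccccc2)[cH:6][cH:3][cH:8]1.CS[C:1]#[CH:2]>>CS[C:1]1=[CH:2][C@H:8]2C(=O)O[C@:4]1(c1ccccc1)[CH:6]=[CH:3]2`. On the pyrone ring, C4 carries the phenyl group and the ring oxygen. C8 sits next to the carbonyl carbon and carries hydrogen. On the alkyne, C2 carries hydrogen and C1 carries the methylthio group. The other member swaps that alkyne for `[CH:2]#[C:1]C`, with a methyl group on C1. That is the whole change. It sits directly on an atom that gains a bond. Two bonds form, C8-C2 and C4-C1. The group stands on one end of C4-C1.

What would one expect from the structures alone? The forecaster pictured the pyrone as the electron-poor partner and the alkyne as the electron-rich one. The forecaster judged methyl a mild donor. The forecaster reasoned that the sulfur lone pair would conjugate with the triple bond and raise the alkyne's highest occupied level. The forecaster expected extra density on C2. The polarizable sulfur should also stabilize partial charge across the forming bonds. Both effects should strengthen the interaction at the transition state and pull the barrier down. The forecaster judged the pairing of the substituted end with C4 less than ideal. That pairing should temper the advantage. The forecaster expected the methylthio member to have the lower barrier, by a moderate gap.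

Unless something else is named, an energy here is an electronic energy at ωB97M-V/def2-TZVP on geometries from B3LYP-D3(BJ)/def2-SVP in the gas phase, and a barrier is counted from the separated molecules. As to direction, the blind forecast that the methylthio member would have the lower barrier holds: the barrier in electronic energy above the separated molecules at ωB97M-V/def2-TZVP//B3LYP-D3(BJ)/def2-SVP in the gas phase for the methyl member, 24.5 kcal/mol, is higher than that for the methylthio member, 20.6 kcal/mol. The blind forecast of 2.5 kcal/mol for the gap by which the methylthio member would lie below the other, both barriers taken in electronic energy above the separated molecules at ωB97M-V/def2-TZVP//B3LYP-D3(BJ)/def2-SVP in the gas phase, came out 1.4 kcal/mol too small, which counts as a hit. For the pair, the barrier in electronic energy above the separated molecules at ωB97M-V/def2-TZVP//B3LYP-D3(BJ)/def2-SVP in the gas phase of the methyl member lies 3.9 kcal/mol above that of the methylthio member.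

Now the saddle points. The group stands on C1. The next bond to ask about is C4-C1. The calculation has C4-C1 at 2.41 Å at the transition state of the methylthio member, beside C4-C1 at 2.38 Å at the transition state of the methyl member.

Now the other forming bond, C8-C2. I want both forming bonds in one view for each member. C8-C2 at the transition state of the methylthio member, 2.08 Å, is shorter than C4-C1, 2.41 Å. C8-C2 at the transition state of the methyl member, 2.08 Å, is shorter than C4-C1, 2.38 Å.

How far have the bonds come? The bond orders are of Wiberg's kind, in the IAO basis, at B3LYP-D3(BJ)/def2-SVP. The two members are about the same in the C8-C2 distance, the mean share of their change in bond order that the two forming bonds have made and the synchronicity, all at the transition state. The transition state is early in both members.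

Where does the step end? The reaction energy in electronic energy between the separate, relaxed molecules of the two sides at ωB97M-V/def2-TZVP//B3LYP-D3(BJ)/def2-SVP in the gas phase for the methyl member, -35.0 kcal/mol, is higher than that for the methylthio member, -38.1 kcal/mol.

I close with the barriers once more. The barrier in electronic energy above the separated molecules at B3LYP-D3(BJ)/def2-SVP in the gas phase for the methylthio member, 15.8 kcal/mol, is lower than that for the methyl member, 20.2 kcal/mol.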